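Notes to self on one cycloaddition, starting from the drawings. The five-membered ring `Br[c:2]1o[cH:8][cH:5][cH:6]1` carries bromine on C2, and C2 and C8 both sit next to the ring oxygen. The alkene `C/[CH:7]=[CH:3]/C#N` has a methyl group on C7 and a cyano group on C3. C2-C7 forms and C8-C3 forms, giving `C[C@H:7]1[C@:2]2(Br)O[C@@H:8]([CH:5]=[CH:6]2)[C@@H:3]1C#N` with the oxygen as a one-atom bridge. C2-C6 drops to a single bond, C5-C8 drops to a single bond, C7-C3 drops to a single bond, and C6-C5 rises to a double bond. The reacting atoms form a ring of six atoms at the transition state, and the approach is exo.

The forecaster reasoned that the ring's cyclic stabilisation would have to be spent on the way up, and it thought that this would not be repaid in the product. It reasoned that the cyano group should help the alkene, while the methyl group should work against it. The forecaster thought that bromine on C2 and methyl on C7 would get in each other's way. It also judged that pairing C8 with the cyano-bearing C3 would be the poorer electronic match, so it expected a barrier at the upper end for additions of this kind. For the reaction energy the forecaster argued that two new sigma bonds would pay for two pi bonds, but that the bridged skeleton should keep the release small.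

Convention before any energy: unless something else is named, an energy here is an electronic energy at ωB97M-V/def2-TZVP on geometries from B3LYP-D3(BJ)/def2-SVP in the gas phase, and a barrier is counted from the separated molecules. The saddle point comes out with a barrier of 20.7 kcal/mol in electronic energy above the separated molecules at ωB97M-V/def2-TZVP//B3LYP-D3(BJ)/def2-SVP in the gas phase. On the height of the climb, the blind forecast of 28.0 kcal/mol for the barrier in electronic energy above the separated molecules at ωB97M-V/def2-TZVP//B3LYP-D3(BJ)/def2-SVP in the gas phase lies 7.3 kcal/mol over the calculated value. The blind forecast of -9.0 kcal/mol for the reaction energy in electronic energy between the separate, relaxed molecules of the two sides at ωB97M-V/def2-TZVP//B3LYP-D3(BJ)/def2-SVP in the gas phase lies 6.1 kcal/mol over the calculated value.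

Now the same saddle point in other kinds of energy. Going from electronic energy to electronic energy with zero-point energy at B3LYP-D3(BJ)/def2-SVP in the gas phase raises the barrier, counted from the separated molecules, by 1.3 kcal/mol. For the thermal step, going from electronic energy to enthalpy at B3LYP-D3(BJ)/def2-SVP in the gas phase moves the barrier, counted from the separated molecules, by 0.6 kcal/mol, which counts as about the same. The free energy of activation is the difference in free energy between the transition state and the starting molecules, thermal and entropy terms included, at a stated temperature and standard state. Going from electronic energy to free energy (harmonic, 1 atm) at B3LYP-D3(BJ)/def2-SVP in the gas phase raises the barrier, counted from the separated molecules, by 14.8 kcal/mol. With the low modes damped, the calculation has a barrier of 35.9 kcal/mol in free energy (low modes after Grimme, 1 atm) above the separated molecules at ωB97M-V/def2-TZVP//B3LYP-D3(BJ)/def2-SVP in the gas phase. Changing the standard state of the harmonic value leaves a barrier of 33.6 kcal/mol in free energy (harmonic, 1 M) above the separated molecules at ωB97M-V/def2-TZVP//B3LYP-D3(BJ)/def2-SVP in the gas phase.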